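I look at what sits on the two chain ends in `Fc1ccc(/[CH:9]=[CH:4]/[CH:6]=[CH:3]\[CH:11]=[CH:2]/[CH:10]=[CH2:7])cc1>>Fc1ccc([C@@H:9]2[CH2:7]\[CH:10]=[CH:2]/[CH:11]=[CH:3]\[CH:6]=[CH:4]/2)cc1`. C7 is a methylene end: two hydrogens and the link to C10, nothing else. C9, at the far end, carries the para-fluorophenyl ring. The fluorine stands on the ring carbon opposite the chain. Between the two ends run C10, C2, C11, C3, C6 and C4, each with one hydrogen.

Now the bookkeeping. C7-C9 forms, and that new bond closes a ring of eight carbons. C7-C10, C2-C11, C3-C6 and C4-C9 each drop to a single bond. C10-C2, C11-C3 and C6-C4 each rise to a double bond. In the product C9 holds the fluorophenyl ring, one hydrogen, C7 and C4.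

As drawn, from left to right, this step is an 8 pi electrocyclic ring closure of an octatetraene.

The barrier is counted from the lowest conformer of the tetraene; the reactant end of the computed path is a coiled form of the chain that lies above that conformer, so a height counted from that end is smaller and is not the barrier of the reaction.

Three things are open for me. How high is the saddle point? From which structure do I count it? How far does the height move when the level changes?

I need a convention before any energy. Unless something else is named, an energy here is an electronic energy at ωB97M-V/def2-TZVP on geometries from B3LYP-D3(BJ)/def2-SVP in the gas phase and a barrier is counted from the reactant at its lowest located minimum.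

I take the height on that footing. This step has a barrier of 16.0 kcal/mol in electronic energy above the reactant at its lowest located minimum at ωB97M-V/def2-TZVP//B3LYP-D3(BJ)/def2-SVP in the gas phase.

Next I turn to the other starting point. The same saddle point carries a barrier of 5.7 kcal/mol in electronic energy above the minimum at the reactant end of the path at ωB97M-V/def2-TZVP//B3LYP-D3(BJ)/def2-SVP in the gas phase.

Now I go back to the lowest conformer as my zero. I keep the geometries and change the level. With the saddle point and the minima on both sides kept as optimised at B3LYP-D3(BJ)/def2-SVP, the barrier in electronic energy above the reactant at its lowest located minimum in the gas phase comes to 12.8 kcal/mol at B3LYP-D3(BJ)/def2-SVP, 15.9 kcal/mol at M06-2X/def2-TZVP, 12.8 kcal/mol at PBE0-D3(BJ)/def2-TZVP and 16.0 kcal/mol at ωB97M-V/def2-TZVP.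

I write down one shift against the geometry's own level. With B3LYP-D3(BJ)/def2-SVP as the reference, M06-2X/def2-TZVP//B3LYP-D3(BJ)/def2-SVP gives a barrier, counted from the reactant at its lowest located minimum, that is 3.1 kcal/mol higher, in electronic energy in the gas phase.

I write down the second shift as well. From B3LYP-D3(BJ)/def2-SVP to PBE0-D3(BJ)/def2-TZVP//B3LYP-D3(BJ)/def2-SVP the barrier, counted from the reactant at its lowest located minimum, moves by 0.0 kcal/mol: the two values count as about the same; both barriers are in electronic energy in the gas phase.

One question remains for me: where does the step lead? The answer lies in the ring at the right of the arrow, and I compare its energy with that of the open chain.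

The step shows a -14.7 kcal/mol reaction energy in electronic energy between the minima at the two ends of the path at B3LYP-D3(BJ)/def2-SVP in the gas phase.

It shows a -21.0 kcal/mol reaction energy in electronic energy between the minima at the two ends of the path at ωB97M-V/def2-TZVP//B3LYP-D3(BJ)/def2-SVP in the gas phase.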